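The bonds to change in `C[C@H:1]1[O:8][CH:3]=[C:4]1Cl>>C/[CH:1]=[C:4](\Cl)[CH:3]=[O:8]` are these: O8-C1 breaks, C4-C1 rises to a double bond, O8-C3 rises to a double bond, and C3-C4 drops to a single bond. As drawn, from left to right, this step is a four-electron ring opening of a 2H-oxete. The reactant, `C[C@H:1]1[O:8][CH:3]=[C:4]1Cl`, is a four-membered ring made up of O8, C1, C4 and C3, with a carbon-carbon double bond between C3 and C4. The methyl group stands on C1, a stereocentre as drawn, the chlorine atom stands on C4, and a hydrogen stands on C3. The ring oxygen O8 is bonded to two carbons on the reactant side and to one on the product side. The product, `C/[CH:1]=[C:4](\Cl)[CH:3]=[O:8]`, is an open-chain unsaturated aldehyde: C3 is the aldehyde carbon and O8 its carbonyl oxygen. C1 is an alkene carbon in the product, and the stereocentre is gone; the drawing places the methyl group and the chlorine atom on the same side of the double bond between C1 and C4. Each reaction energy is the difference between the reactant and the product, each at its lowest located minimum: what the product side has, less what the reactant side has; a single level serves throughout, B3LYP-D3(BJ)/def2-SVP in the gas phase, for geometries and harmonic frequencies too; throughout this class one molecule becomes another; 298.15 K, every species an ideal gas at 1 atm. This step has an electronic reaction energy of -30.4 kcal/mol; in free energy it stands at -32.2 kcal/mol: a correction of -1.8 kcal/mol. The number of molecules stays the same, so translation and nearly all rotation carry over: the entropy term alone comes to -1.3 kcal/mol; zero-point energy and thermal enthalpy make up the other -0.5 kcal/mol of the correction. Class aside, over 14,077 computed steps in which one molecule becomes another, none larger than 26 non-hydrogen atoms, the median of the corrections is 0.0 kcal/mol and four in five fall between -1.7 kcal/mol and +2.8 kcal/mol; where no class is known, nothing is added to the electronic reaction energy; keep a margin of 2.8 kcal/mol. Within the class, over 319 counted steps, the correction has its median at -1.3 kcal/mol; -2.0 kcal/mol to -0.7 kcal/mol holds four of five; this step lies inside that range. With the class known, take 1.3 kcal/mol off a further step's electronic reaction energy to get the one in free energy, with a margin of 0.7 kcal/mol, that range's farthest reach from its median; neither margin says how accurate a reaction energy is at this level: each measures the spread of the correction. Worked on this step, the rule by the count of molecules keeps -30.4 kcal/mol; computed: -32.2 kcal/mol; 1.8 kcal/mol apart, inside the count's margin of 2.8 kcal/mol. The class's rule on this step: -30.4 kcal/mol less 1.3 kcal/mol gives -31.7 kcal/mol, 0.5 kcal/mol from the computed -32.2 kcal/mol, inside the class's margin of 0.7 kcal/mol; on this step the class's rule is the closer of the two.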